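Notes to self, starting from the reacting atoms in `CC[C@@H]1[C@@H]([N+](=O)[O-])[C@H:4]2[CH:6]=[N:2][C@:8]1(C)[N:5]=[N:3]2>>CC[C@@H]1[C@@H]([N+](=O)[O-])[CH:4]=[CH:6][N:2]=[C:8]1C.[N:3]#[N:5]`: C8 carries a methyl group and is bonded to the ring carbon with the ethyl group, while C4 carries a hydrogen and is bonded to the ring carbon with the nitro group. C4 and C8 are joined through the N3-N5 unit, and also through C6 and N2.

The step drawn here, read from left to right, is a retro-Diels-Alder loss of dinitrogen from the bicyclic adduct of an azine and an alkene.

Two bonds break, C8-N5 and N3-C4, and the N5-N3 unit leaves as `N#N`. C8-N2 rises to a double bond, C4-C6 rises to a double bond, and C6-N2 drops to a single bond. The ring of `CC[C@H]1C(C)=NC=C[C@@H]1[N+](=O)[O-]` has six atoms, one of them nitrogen.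

How high is the saddle point of this step, and how far does that figure move with the kind of energy, the level and the medium? Which of those numbers is "the barrier"?

Convention for these notes: the level is ωB97M-V/def2-TZVP//B3LYP-D3(BJ)/def2-SVP in the gas phase and the energies are given in electronic energy, unless something else is named; a barrier is counted from the reactant at its lowest located minimum.

For the bare electronic energy, the calculation finds a 9.3 kcal/mol barrier in electronic energy above the reactant at its lowest located minimum at ωB97M-V/def2-TZVP//B3LYP-D3(BJ)/def2-SVP in the gas phase. Counting zero-point vibrations, the same saddle point carries a 7.4 kcal/mol barrier in electronic energy with zero-point energy above the reactant at its lowest located minimum at ωB97M-V/def2-TZVP//B3LYP-D3(BJ)/def2-SVP in the gas phase. For comparison, going from electronic energy to electronic energy with zero-point energy at B3LYP-D3(BJ)/def2-SVP in the gas phase lowers the barrier, counted from the reactant at its lowest located minimum, by 1.9 kcal/mol.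

The enthalpy of activation is the heat content of the saddle point minus that of the reactant, taken at constant pressure with the vibrational and thermal terms included. Enthalpy comes in as a 7.7 kcal/mol barrier in enthalpy above the reactant at its lowest located minimum at ωB97M-V/def2-TZVP//B3LYP-D3(BJ)/def2-SVP in the gas phase. On the geometry's side, going from electronic energy to enthalpy at B3LYP-D3(BJ)/def2-SVP in the gas phase lowers the barrier, counted from the reactant at its lowest located minimum, by 1.6 kcal/mol.

Free energy is next, with a 6.7 kcal/mol barrier in free energy (harmonic, 1 atm) above the reactant at its lowest located minimum at ωB97M-V/def2-TZVP//B3LYP-D3(BJ)/def2-SVP in the gas phase. Alongside that, going from electronic energy to free energy (harmonic, 1 atm) at B3LYP-D3(BJ)/def2-SVP in the gas phase lowers the barrier, counted from the reactant at its lowest located minimum, by 2.6 kcal/mol. A different treatment of the low modes yields a 7.0 kcal/mol barrier in free energy (low modes after Grimme, 1 atm) above the reactant at its lowest located minimum at ωB97M-V/def2-TZVP//B3LYP-D3(BJ)/def2-SVP in the gas phase. Its counterpart is this: going from electronic energy to free energy (low modes after Grimme, 1 atm) at B3LYP-D3(BJ)/def2-SVP in the gas phase lowers the barrier, counted from the reactant at its lowest located minimum, by 2.3 kcal/mol.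

Then the standard state. The harmonic treatment carries a 6.7 kcal/mol barrier in free energy (harmonic, 1 M) above the reactant at its lowest located minimum at ωB97M-V/def2-TZVP//B3LYP-D3(BJ)/def2-SVP in the gas phase. The other treatment of the low modes carries a 7.0 kcal/mol barrier in free energy (low modes after Grimme, 1 M) above the reactant at its lowest located minimum at ωB97M-V/def2-TZVP//B3LYP-D3(BJ)/def2-SVP in the gas phase.

Back to electronic energy now, with the structures held fixed and only the method swapped. Keeping the structures of the saddle point and of the minima on both sides as B3LYP-D3(BJ)/def2-SVP gave them, the barrier in electronic energy above the reactant at its lowest located minimum in the gas phase is 6.3 kcal/mol at B3LYP-D3(BJ)/def2-SVP, 6.0 kcal/mol at B3LYP-D3(BJ)/6-31G(d), 8.4 kcal/mol at M06-2X/6-311+G(d,p), 9.3 kcal/mol at ωB97X-D/def2-TZVP and 9.3 kcal/mol at ωB97M-V/def2-TZVP.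

Read as a shift, in electronic energy in the gas phase, the change from B3LYP-D3(BJ)/def2-SVP to B3LYP-D3(BJ)/6-31G(d)//B3LYP-D3(BJ)/def2-SVP moves the barrier, counted from the reactant at its lowest located minimum, by 0.2 kcal/mol, which counts as about the same. In electronic energy in the gas phase, the change from B3LYP-D3(BJ)/def2-SVP to M06-2X/6-311+G(d,p)//B3LYP-D3(BJ)/def2-SVP raises the barrier, counted from the reactant at its lowest located minimum, by 2.1 kcal/mol. In electronic energy in the gas phase, the change from B3LYP-D3(BJ)/def2-SVP to ωB97X-D/def2-TZVP//B3LYP-D3(BJ)/def2-SVP raises the barrier, counted from the reactant at its lowest located minimum, by 3.0 kcal/mol.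

Solvent comes at the end of these notes. Going from the gas phase to a conductor-like polarizable continuum model of toluene at B3LYP-D3(BJ)/def2-SVP, in electronic energy, moves the barrier, counted from the reactant at its lowest located minimum, by 0.8 kcal/mol, which counts as about the same. Going from the gas phase to the SMD (solvation model based on density) continuum model of toluene at B3LYP-D3(BJ)/def2-SVP, in electronic energy, moves the barrier, counted from the reactant at its lowest located minimum, by 0.8 kcal/mol, which counts as about the same. Going from the gas phase to a conductor-like polarizable continuum model of acetonitrile at B3LYP-D3(BJ)/def2-SVP, in electronic energy, raises the barrier, counted from the reactant at its lowest located minimum, by 1.4 kcal/mol. Going from the gas phase to the SMD (solvation model based on density) continuum model of acetonitrile at B3LYP-D3(BJ)/def2-SVP, in electronic energy, raises the barrier, counted from the reactant at its lowest located minimum, by 1.9 kcal/mol.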